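The forecaster in this case saw the structures, the bonds that change, the level and the medium; it saw no number from the calculation. The reaction as drawn is `N(C)C(=O)c1cc(C)[nH]c([c:1]1[O-:4])=O.c1c(ccc([CH2:7][Br:6])c1)F>>CNC(=O)c1cc(C)[nH]c(=O)[c:1]1[O:4][CH2:7]c1ccc(F)cc1.[Br-:6]`. What happens here is a displacement of halide from an alkyl halide by an aryloxide. In the drawing O4 bears the formal negative charge and is bonded to C1 of the ring, and C7 is the methylene carbon that bears Br6. The O4-C7 bond forms and the C7-Br6 bond breaks.

The forecaster pictured O4 attacking C7 from behind the carbon-bromine bond, with bromide leaving. It judged O4 a poor nucleophile for an oxide. It reasoned that the charge would spread into the ring and, mistakenly, onto the adjacent ring carbonyl (which is in fact only cross-conjugated with the oxide), and that the neighbouring amide group would withdraw further density. The forecaster expected the ring next to C7 to stabilise the electron-poor carbon at the transition state. The para fluorine should change little. The forecaster reasoned that attractions between the two partners would be partly lost at the saddle point, so the barrier should not be tiny. It expected a barrier above that of a simple phenoxide, because of the delocalized oxygen. The forecaster assumed a step that would be only moderately exothermic, and it expected both partial bonds to be stretched at the saddle point. The forming bond should stand well above its final length, and the carbon-bromine bond should lengthen from its value in the reactant.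

The neural network potential OrbMol v2 provided energies and coordinates. In what follows, the scale is gas-phase electronic energy, from the complex of the two partners, except where stated. For the step itself the calculation arrives at a barrier that comes to 16.2 kcal/mol. The blind guess of 16.0 kcal/mol for the barrier lies 0.2 kcal/mol under the calculated value. The barrier belongs to a single initial conformer.

GFN2-xTB provided both the charges and the Wiberg bond orders. The optimised transition state carries an O4-C7 bond order of 0.32 at the saddle, a C7-Br6 bond order of 0.43 and a C1-O4 bond order of 1.30. The substrate has given up charge at the saddle point, and the fluorobenzyl bromide has taken up charge at the transition state.

The bond to oxygen comes with two lengths, an O4-C7 distance of 1.46 Å at the end of the path and an O4-C7 distance of 2.01 Å at the saddle. The guess of 2.02 Å for O4-C7 is 0.01 Å longer than the calculated value. On the bromide side the computation gives a C7-Br6 separation of 1.99 Å at the path's start and a C7-Br6 distance of 2.54 Å at the saddle point. The guess of 2.38 Å for C7-Br6 is 0.16 Å shorter than the calculated value. The potential stands in for ωB97M-V with def2-TZVPD.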